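What happens in this step, and what do two kinds of calculation give for its barrier?

Begin with the groups on the reacting atoms in the step as drawn, `C[NH:8][C:4](=[O:3])/[CH:1]=[N:2]/N>>C[NH:8][N:2](N)[CH:1]=[C:4]=[O:3]`: a methylamino group and a carbonyl oxygen sit on C4, and an amino group sits on N2. What changes in this step is this: a nitrogen-nitrogen bond forms, a carbon-nitrogen bond breaks, a carbon-carbon single bond becomes a double bond and a carbon-nitrogen double bond becomes a single bond; the class of this step holds steps that start from one molecule, taken from a public data set and computed anew, that share one pattern of such changes with it. Membership goes by the changing bonds and by which of them share an atom, not by what else the molecule bears; the largest member has 9 non-hydrogen atoms.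

The reactant, `C[NH:8][C:4](=[O:3])/[CH:1]=[N:2]/N`, is an amide whose carbonyl carbon C4 is bonded to C1. C1 carries one hydrogen and is the carbon end of the double bond to N2, and with the amino group on N2 this end of the molecule is a hydrazone. N8 is the nitrogen of the methylamino group, and it carries the methyl group and one hydrogen. In the reactant, N8 and N2 are three bonds apart, linked through C4 and C1.

In this step N8-C4 breaks and N8-N2 forms, which moves the methylamino group from C4 to N2. C4-C1 rises to a double bond, and C1-N2 drops to a single bond. At the saddle point, four of the five labelled atoms form a ring, and the other lies outside it. The product, `C[NH:8][N:2](N)[CH:1]=[C:4]=[O:3]`, is a ketene: C4 is doubly bonded to C1 and O3, and N2 now bears N8, giving a chain of three nitrogens.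

The geometries come from B3LYP-D3(BJ)/def2-SVP; the barriers, electronic energies in the gas phase, count from the minimum at the reactant end of the path. 77.3 kcal/mol at M06-2X/def2-TZVP, 75.5 kcal/mol at ωB97M-V/def2-TZVP: this step's barrier moves by -1.8 kcal/mol between the two. Over 67 steps of the class, computed alike, that change has a median of -1.4 kcal/mol; its middle eight tenths run from -2.2 kcal/mol to -0.8 kcal/mol: this step lies inside that span. For a next step of this class computed alike, add the class's median to its barrier at M06-2X/def2-TZVP and allow 0.8 kcal/mol either way for the barrier at ωB97M-V/def2-TZVP: it held in eight of ten or more of these steps. Taken as it is, this step's barrier at M06-2X/def2-TZVP misses the one at ωB97M-V/def2-TZVP by 1.8 kcal/mol; adding the median gives 75.9 kcal/mol and leaves 0.4 kcal/mol: within the allowance. The 67 steps counted include this step.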